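As drawn, the reaction `COC(=O)[C:7]1=[C:1](c2ccccc2)[CH2:5][C:6](=O)[O:9][CH2:3]1>>COC(=O)[C:7]([C:1](c1ccccc1)=[CH2:5])=[CH2:3].O=[C:6]=[O:9]` starts from a six-membered ring in which an ester group sits on C7 and a phenyl group on C1, the two carbons of the ring double bond. Each of these carbons has a methylene neighbour in the ring: C5 is joined to C1, and C3 is joined to C7. C5 is bonded in turn to the carbonyl carbon C6, and C3 to the ring oxygen O9; C6 and O9 are bonded to each other, and that link closes the ring. As drawn, from left to right, this step is a retro-hetero-Diels-Alder loss of carbon dioxide from a 3,6-dihydro-2-pyranone to a diene.

Two bonds of the ring break, C5-C6 and C3-O9, and each of them ends at a methylene carbon. C6 and O9 leave with the carbonyl oxygen as carbon dioxide, and O9-C6 rises to a double bond. The other four ring atoms stay joined in a chain that carries the ester group on C7 and the phenyl group on C1: C5-C1 and C7-C3 each rise to a double bond, and C1-C7 drops to a single bond, so that C5 and C3 become the two methylene ends of the diene. Drawings alone leave the height of the path and the sequence of these changes open.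

Energies in the discussion that comes next share one convention: barriers are counted from the minimum at the reactant end of the path; unless something else is named they are given in electronic energy, in the gas phase, at B3LYP-D3(BJ)/def2-SVP. For the bonds, by bond order is meant the Wiberg bond order in the IAO basis, by charge the IAO charge. The two bonds to watch are C5-C6 and C3-O9, and at 1% of the stretch of the path in which the bonds change the electronic energy at B3LYP-D3(BJ)/def2-SVP in the gas phase is 12.0 kcal/mol above the minimum at the reactant end of the path, with C5-C6 at 1.52 Å (bond order 0.94), C3-O9 at 1.59 Å (0.85).

How high does the path reach between its two ends? The calculation gives a 38.8 kcal/mol barrier in electronic energy above the minimum at the reactant end of the path at B3LYP-D3(BJ)/def2-SVP in the gas phase. Beside it stands a 44.5 kcal/mol barrier in electronic energy above the minimum at the reactant end of the path at ωB97M-V/def2-TZVP//B3LYP-D3(BJ)/def2-SVP in the gas phase.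

Where on the way does the transition state lie? The transition state comes at 53% of the stretch of the path in which the bonds change. How far have the bond changes come by then? Judged by how far the bond changes have come at the transition state, 54% on average (under 40% early, over 60% late), the transition state is central; the per cent of the stretch says where it lies on the way, which is another measure. Which of the two ring bonds, C3-O9 or C5-C6, has come further at the transition state? C3-O9 is further along than C5-C6 at the transition state. Do these two bonds change together, or one after the other? Along the path C3-O9 changes before C5-C6. And at which point of the stretch is each of them half changed? C3-O9 is half changed at 39% of the stretch of the path in which the bonds change, and C5-C6 is half changed at 62% of that stretch. Along the path the bonds change in one stage.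

The atoms to look at again are C5, C6, C3 and O9: at 73% of the stretch of the path in which the bonds change the electronic energy at B3LYP-D3(BJ)/def2-SVP in the gas phase is 33.4 kcal/mol above the minimum at the reactant end of the path, with C5-C6 at 1.99 Å (bond order 0.32), C3-O9 at 2.38 Å (0.08). At 73% of that stretch the path is not yet at its end: the energy there lies 36.4 kcal/mol above the minimum at the product end of the path. For the step as a whole, the calculation finds a -3.0 kcal/mol reaction energy in electronic energy between the minima at the two ends of the path at B3LYP-D3(BJ)/def2-SVP in the gas phase.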